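On the left of `COC[C@:1]1(C)[CH:4]=[CH:2][CH2:6][S:8]1(=O)=O>>COC/[C:1](C)=[CH:4]/[CH:2]=[CH2:6].O=[S:8]=O`, C1 carries a methyl group and a methoxymethyl group and is bonded to the sulfone sulfur S8, while C6, the other carbon bonded to S8, is a plain methylene.

As drawn, from left to right, this step is a cheletropic loss of sulfur dioxide from a 3-sulfolene to a diene.

The reactant is one molecule, a five-membered ring of four carbons and one sulfur. Its carbon-carbon double bond is C4-C2, with C4 bonded to C1 and C2 bonded to C6. The product side holds two molecules: the open-chain diene `[CH2:6]=[CH:2]/[CH:4]=[C:1](\C)COC` and sulfur dioxide `O=[S:8]=O`, whose sulfur is S8. Two bonds break, C1-S8 and C6-S8. C1-C4 rises to a double bond, as does C2-C6, and C4-C2 drops to a single bond. C1 is drawn as a stereocentre on the left; on the right it is an alkene carbon and that centre is gone. The new C1-C4 double bond has a drawn geometry: the methoxymethyl group stands trans to C2 and the methyl group cis to it. Both groups sit at one end of the diene, on C1, and C6 is the bare methylene at the other end.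

Energies, geometries and harmonic frequencies alike come from B3LYP-D3(BJ)/def2-SVP, gas phase; the class is one in which one molecule becomes two; both reaction energies are taken between the separate, relaxed molecules of the two sides, the reactant side's energy being taken off the product side's; 298.15 K, every species an ideal gas at 1 atm. This step's reaction energy: 10.3 kcal/mol in electronic energy, -7.3 kcal/mol in free energy; the correction is -17.6 kcal/mol. By itself the entropy term is -15.3 kcal/mol: each of the two products has translation and rotation of its own, where the one reactant had a single share; beside the entropy term stands -2.3 kcal/mol of zero-point energy and thermal enthalpy. Over all 8,144 computed steps in which one molecule becomes two, whatever their class, none larger than 24 non-hydrogen atoms, the corrections centre on a median of -15.1 kcal/mol, with four in five between -17.1 kcal/mol and -13.3 kcal/mol; where no class is known, take 15.1 kcal/mol off the electronic reaction energy and keep a margin of 2.0 kcal/mol. That margin comes from the steps counted, most of which lose a small molecule, and does not hold for every class: many steps that split a molecule take off about 18 kcal/mol. For the 493 steps counted in this class alone the correction has a median of -16.5 kcal/mol and spans -17.4 kcal/mol to -15.9 kcal/mol in four cases of five; this step lies under that range. To estimate the reaction energy in free energy of a further step of this class, take 16.5 kcal/mol off its electronic reaction energy and allow 0.9 kcal/mol (how far that range reaches from its median); a margin here is on the correction alone, not on the reaction energy's own accuracy. Here the rule by the count of molecules yields -4.8 kcal/mol and the calculation -7.3 kcal/mol: a gap of 2.5 kcal/mol, outside that rule's margin of 2.0 kcal/mol. With the class's median instead, 10.3 kcal/mol less 16.5 kcal/mol makes -6.2 kcal/mol, 1.1 kcal/mol away from the computed -7.3 kcal/mol, outside the class's margin of 0.9 kcal/mol; on this step the class's rule is the closer of the two. With the geometries unchanged, a better level, ωB97M-V/def2-TZVP, gives this step an electronic reaction energy of +17.7 kcal/mol.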